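The forecaster reasoned that this would be a ring-forming cycloaddition, in which the four-carbon chain of one molecule adds across the double bond of the other. The structures as drawn are `[CH2:8]=[CH:7]/[CH:9]=[CH:4]/F` and `[CH2:6]=[C:2](Cl)C(=O)OC`, and the product `COC(=O)[C@@:2]1(Cl)[CH2:6][CH2:8][CH:7]=[CH:9][C@@H:4]1F` contains a six-membered ring. In that ring C8-C6 and C4-C2 are the new bonds. C4 bears the fluorine; C2 bears the chlorine and the ester group; C8 and C6 are methylene ends.

The forecaster thought that the chlorine and the ester group on C2 would leave the alkene short of electrons, and it reasoned that electron flow from the four-carbon chain into that alkene should carry the reaction. To the forecaster the fluorine on C4 would count only as a weak modifier. The forecaster expected the two new bonds to be unequal at the transition state. It reasoned that C4-C2 joins two substituted carbons and should therefore be the longer contact. It reasoned that C8-C6 joins two unsubstituted ends and should therefore be the shorter one. For the barrier, the forecaster expected a value somewhat above that of an unsubstituted parent pair, and it thought that the difficulty of closing C4-C2 would add to the cost. The forecaster judged that both contacts would still be long at the saddle point, so it expected a transition state on the early side of the path.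

For the naming used from here on, partner A is `[CH2:8]=[CH:7]/[CH:9]=[CH:4]/F`, which bears C4, C7, C8 and C9, and partner B is `[CH2:6]=[C:2](Cl)C(=O)OC`, which bears C2 and C6. The reacting atoms form a ring of six atoms at the saddle point, in the exo arrangement, and the located structure has a single imaginary frequency of 477i cm-1. The geometry comes next, starting with the contact between the two methylene ends: the optimised structure shows C8-C6 at 2.03 Å at the transition state. The forecast of 2.15 Å for C8-C6 was 0.12 Å too long, which counts as a hit. The contact between the two substituted carbons appears in the same structure as C4-C2 at 2.57 Å. On this second distance, the forecast of 2.45 Å for C4-C2 was 0.12 Å too short, which counts as a hit.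

How far each bond has come is a question of bond orders, and a convention is needed for them: the charges are IAO charges and the bond orders are of Wiberg's kind, in the IAO basis, at B3LYP-D3(BJ)/def2-SVP. By this count, C8-C6 has covered 48% of the way to its product bond order at the transition state, and C4-C2 has covered 21% of the way to its product bond order. The two values can be combined: on average the two forming bonds stand at 34% of their change in bond order. As to where the saddle point lies on the path, the blind forecast that the transition state would be early holds: the saddle point is early. The charge moved between the two molecules is also available, and partner A has given up 0.13 e of charge at the transition state.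

The height of the saddle point remains, and it needs a convention of its own: unless something else is named, an energy here is an electronic energy at ωB97M-V/def2-TZVP on geometries from B3LYP-D3(BJ)/def2-SVP in the gas phase, and a barrier is counted from the separated molecules. The spread among functionals is part of what the calculation shows for this case: keeping the structures of the saddle point and of the minima on both sides as B3LYP-D3(BJ)/def2-SVP gave them, the barrier in electronic energy above the separated molecules in the gas phase is 9.4 kcal/mol at B3LYP-D3(BJ)/def2-SVP, 13.8 kcal/mol at B3LYP-D3(BJ)/def2-TZVP, 13.8 kcal/mol at M06-2X/6-311+G(d,p), 18.1 kcal/mol at ωB97X-D/def2-TZVP and 16.9 kcal/mol at ωB97M-V/def2-TZVP. Continuum solvent can be tested on the same structures, and going from the gas phase to the SMD (solvation model based on density) continuum model of acetonitrile at B3LYP-D3(BJ)/def2-SVP, in electronic energy, moves the barrier, counted from the separated molecules, by 0.7 kcal/mol, which counts as about the same. The product side is characterised by a reaction energy in electronic energy between the separate, relaxed molecules of the two sides at ωB97M-V/def2-TZVP//B3LYP-D3(BJ)/def2-SVP in the gas phase that comes to -48.4 kcal/mol. The reference value for the climb is a 16.9 kcal/mol barrier in electronic energy above the separated molecules at ωB97M-V/def2-TZVP//B3LYP-D3(BJ)/def2-SVP in the gas phase. The blind forecast of 19.0 kcal/mol for the barrier in electronic energy above the separated molecules at ωB97M-V/def2-TZVP//B3LYP-D3(BJ)/def2-SVP in the gas phase was 2.1 kcal/mol too high.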